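`CC(C)[C:2]#[N+:8][O-:4].C[C:6](C)=[CH2:3]`

Five atoms carry every change in this step, and at the saddle point they form a ring: C2, N8 and O4 from the nitrile oxide `CC(C)[C:2]#[N+:8][O-:4]`, C3 and C6 from the alkene `C[C:6](C)=[CH2:3]`. What has to be read off the drawings before any energy is asked for? C2 bears an isopropyl group and is joined to N8 by a triple bond; O4 holds the formal negative charge, N8 the positive one. C3 is the methylene end of the alkene, and C6 bears two methyl groups. In the product `CC(C)[C:2]1=[N:8][O:4][C:6](C)(C)[CH2:3]1` the bond C2-C3 forms and the bond O4-C6 forms. C2-N8 drops to a double bond, and C3-C6 drops to a single bond. The whole step is `CC(C)[C:2]#[N+:8][O-:4].C[C:6](C)=[CH2:3]>>CC(C)[C:2]1=[N:8][O:4][C:6](C)(C)[CH2:3]1`.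

A barrier is a number at some level, so the convention has to be settled next. For everything that comes now, the level is B3LYP-D3(BJ)/def2-SVP in the gas phase and the energies are given in electronic energy, unless something else is named; a barrier is counted from the separated molecules. The saddle point and the minima on both sides were optimised there, and each other level is a single point on those geometries.

Two questions stay open. What does the dispersion term do to this barrier? What does going to the other basis set do to it?

On the dispersion term, at B3LYP-D3(BJ)/def2-SVP, in electronic energy, the D3(BJ) dispersion term lowers the barrier, counted from the separated molecules, by 6.9 kcal/mol.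

On the basis set, in electronic energy in the gas phase, the change from B3LYP-D3(BJ)/def2-SVP to B3LYP-D3(BJ)/def2-TZVP//B3LYP-D3(BJ)/def2-SVP raises the barrier, counted from the separated molecules, by 3.0 kcal/mol.

How high, then, does the saddle point stand in each case? At the geometry's own level the calculation finds a barrier of 8.4 kcal/mol in electronic energy above the separated molecules at B3LYP-D3(BJ)/def2-SVP in the gas phase. With the dispersion term left out, the same structures yield a barrier of 15.3 kcal/mol in electronic energy above the separated molecules at B3LYP/def2-SVP//B3LYP-D3(BJ)/def2-SVP in the gas phase. The third computed value for this step is a barrier of 11.4 kcal/mol in electronic energy above the separated molecules at B3LYP-D3(BJ)/def2-TZVP//B3LYP-D3(BJ)/def2-SVP in the gas phase.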